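One look at `C=C(C)[C:2](=O)[C:9](=[O:8])[NH:5]O`, and the forecaster thought of carbon monoxide leaving in one go. I write down what the drawing says. C9 sits between C2 and N5. It carries O8. In the products, `[C-:9]#[O+:8]` is free and `C=C(C)[C:2](=O)[NH:5]O` remains. So N5-C2 forms, C2-C9 breaks and N5-C9 breaks. The labelled version keeps me honest: `C=C(C)[C:2](=O)[C:9](=[O:8])[NH:5]O>>[O+:8]#[C-:9].C=C(C)[C:2](=O)[NH:5]O`.

Now the reasoning toward the guesses. The forecaster pictured the nitrogen bridging both carbons while it migrates. It reasoned that two sigma bonds are given up while only one is made. It argued that the nitrogen would have to give up part of its amide conjugation at the old carbon before it could find new conjugation at the ketone carbon. The lone pair on nitrogen was thought to help the migration, but the forecaster judged that this help would leave the climb costly. The hydroxyl group on nitrogen was expected to give no assistance. From all this the forecaster concluded that the barrier should be high.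

On geometry, the forecaster pictured the nitrogen roughly midway across. The old bond to nitrogen should be stretched beyond an ordinary amide bond yet still in place. The new bond to nitrogen should be partly made. The forecaster reasoned that breaking and making would be balanced and that the product amide would be well stabilised. It inferred from this that the saddle point should be central.

I move on to the calculation. Geometry comes before energy. I begin with the migrating nitrogen and its new partner. The optimised saddle point has N5-C2 measuring 1.79 Å at the transition state. The forecast of 1.85 Å for N5-C2 came out 0.06 Å too long, which counts as a hit. For scale, the finished bond is N5-C2 measuring 1.39 Å at the product end of the path.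

Next, the bond that nitrogen is leaving. It starts as N5-C9 measuring 1.34 Å at the reactant end of the path. At the top of the path I find N5-C9 measuring 1.54 Å at the transition state. As to that distance, the forecast of 1.75 Å for N5-C9 came out 0.21 Å too long.

The third edge of the three-membered ring of C2, C9 and N5 is the carbon-carbon bond. It goes from C2-C9 measuring 1.54 Å at the reactant end of the path to C2-C9 measuring 2.01 Å at the transition state.

Lengths are one gauge. Bond orders are another, and I fix the convention: the bond orders are of Wiberg's kind, in the IAO basis and the charges are IAO charges, at B3LYP-D3(BJ)/def2-SVP. Then I take the bonds one at a time. N5-C2 has covered 44% of the way to its product bond order at the transition state. C2-C9 has covered 61% of the way to its product bond order. N5-C9 has covered 34% of the way to its product bond order. Averaged, the three forming and breaking bonds have made 46% of their change in bond order on average. The bond outside the ring shows a bond order of 1.91 for C9-O8. I also note that the path has a single stage.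

Where does that put the saddle point along the path? The blind forecast that the transition state would be central holds: the transition state is central.

Only the energy is left. I set the terms once: the level is ωB97M-V/def2-TZVP//B3LYP-D3(BJ)/def2-SVP in the gas phase and the energies are given in electronic energy, unless something else is named; a barrier is counted from the minimum at the reactant end of the path. The two ends of the path are separated by a 5.8 kcal/mol reaction energy in electronic energy between the minima at the two ends of the path at ωB97M-V/def2-TZVP//B3LYP-D3(BJ)/def2-SVP in the gas phase. The climb comes out as a barrier of 68.6 kcal/mol in electronic energy above the minimum at the reactant end of the path at ωB97M-V/def2-TZVP//B3LYP-D3(BJ)/def2-SVP in the gas phase. On that height, the blind forecast of 58.0 kcal/mol for the barrier in electronic energy above the minimum at the reactant end of the path at ωB97M-V/def2-TZVP//B3LYP-D3(BJ)/def2-SVP in the gas phase came out 10.6 kcal/mol too low.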